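Student: Which bonds have to be made and broken in `[H]/N=[C:6]([O:1]C)/[C:3](C)=[CH:8]\C>>C[O:1][CH:8](C)[C:3](C)=[C:6]=N`, and how far does its barrier depend on the kind of calculation?

Tutor: The bond to be made is C8-O1, and the bond to be broken is C6-O1. The steps classed with this one are steps that start from one molecule, taken from two public data sets and computed anew; they share one pattern of bonds with it: a carbon-oxygen bond forms, a carbon-oxygen bond breaks, a carbon-carbon single bond becomes a double bond and a carbon-carbon double bond becomes a single bond. The sorting looks at the changing bonds and at which of them share an atom, at nothing beyond in the molecule; the members hold up to 10 non-hydrogen atoms. Now read the reactant from the drawing. It is an open-chain molecule with eight non-hydrogen atoms. C6 has three partners: a nitrogen joined by a double bond and carrying one hydrogen, the methoxy oxygen O1, and C3. C3 bears a methyl group and is double-bonded to C8, and C8 bears one hydrogen and a methyl group. The methoxy group shifts from C6 to C8, across C3, which lies between those two carbons. At the saddle point the reacting atoms O1, C6, C3 and C8 form a ring of four atoms. C3-C8 drops to a single bond, and C6-C3 rises to a double bond. The product is an isomer of the reactant. Its C8 now bears O1, a hydrogen and a methyl group, and its C6 now bears two double bonds, one to C3 and one to the nitrogen.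

Electronic energies in the gas phase, barriers from the minimum at the reactant end of the path; both levels on geometries from B3LYP-D3(BJ)/def2-SVP. From B3LYP/def2-SVP to B3LYP-D3(BJ)/def2-SVP this step's barrier goes from 69.9 kcal/mol to 69.7 kcal/mol: by -0.2 kcal/mol. In its class, 302 steps computed alike, the same change comes to -0.4 kcal/mol in the median and to between -1.1 kcal/mol and +0.2 kcal/mol in eight of ten: this step lies inside that span. In the median the class hardly moves, by -0.4 kcal/mol: what matters is the allowance; what carries over to a next step computed alike is the barrier at B3LYP/def2-SVP plus the class's median, with an allowance of 0.7 kcal/mol, as an estimate of the barrier at B3LYP-D3(BJ)/def2-SVP: in the class itself that held for eight of ten or more of the steps. Left as it stands, this step's 69.9 kcal/mol at B3LYP/def2-SVP lies 0.2 kcal/mol from its barrier at B3LYP-D3(BJ)/def2-SVP; the sum with the median, 69.5 kcal/mol, is 0.2 kcal/mol off, within the allowance. This step is one of the 302 steps counted.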